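What has to be known about `Fc1ccc([C:9]#[N+:1][O-:7])cc1.CO[C:5]#[CH:2]>>CO[c:5]1[o:7][n:1][c:9](-c2ccc(F)cc2)[cH:2]1`? The forecaster thought first of the methoxy group on C5. It reasoned that this group would raise the occupied orbitals of the alkyne and would push electron density onto C2. To the forecaster, C2 would then be the nucleophilic end of the triple bond. The carbon C9 was thought to be the electrophilic end of the dipole. The forecaster inferred that C9-C2 would be the shorter of the two forming bonds at the transition state and that O7-C5 would stay long. Two bonds forming cooperatively should need little distortion, and the alkyne should suit the dipole well; the forecaster inferred its barrier from those two points. The transition state should be early, with both forming bonds still long.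

Each of those claims needs its own number, and the drawing has to be read with care before any number is allowed in. As drawn, from left to right, this step is a 1,3-dipolar cycloaddition of a nitrile oxide to an alkyne. Partner A is `[O-:7][N+:1]#[C:9]c1ccc(F)cc1`, which bears N1, O7 and C9, and partner B is `[CH:2]#[C:5]OC`, which bears C2 and C5. The methoxy group stays on C5 and the fluorophenyl group stays on C9. Which bonds must appear? Two bonds form, C9-C2 and O7-C5, and the product is a ring of five atoms made up of C5, O7, N1, C9 and C2.

Is there anything to inspect between the two ends of the path, such as an intermediate? The path runs in one stage. The next question concerns the saddle point: how close have the two carbons come? Its geometry has a C9-C2 distance of 2.17 Å at the transition state. The forecast of 2.20 Å for C9-C2 came out 0.03 Å too long, which counts as a hit. A distance means little without a yardstick, and the product end supplies one, with a C9-C2 distance of 1.43 Å at the product end of the path. And how close does the oxygen stand to its carbon partner? The optimised saddle point has an O7-C5 distance of 2.65 Å at the transition state. The forecast of 2.55 Å for O7-C5 came out 0.10 Å too short, which counts as a hit. The finished ring has an O7-C5 distance of 1.34 Å at the product end of the path.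

Distances leave open how much bonding exists at such separations, so a second measure is needed. By bond order is meant the Wiberg bond order in the IAO basis, by charge the IAO charge, at B3LYP-D3(BJ)/def2-SVP. The two new contacts carry a C9-C2 bond order of 0.28 at the transition state and an O7-C5 bond order of 0.13. The bonds that the partners bring along need checking too, and here the calculation has an N1-O7 bond order of 1.39, a C9-N1 bond order of 2.08 and a C2-C5 bond order of 2.47. What do the figures for the new contacts amount to, measured against the whole journey from reactants to product? C9-C2 has made 22% of its change in bond order, and O7-C5 has made 11% of its change in bond order. The two forming bonds have made 17% of their change in bond order on average. The blind forecast that the transition state would be early holds: the saddle point is early.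

What do the two molecules offer each other at the outset? Partner A brings the HOMO of partner A at -6.5 eV at B3LYP-D3(BJ)/def2-SVP and the LUMO of partner A at -1.6 eV at B3LYP-D3(BJ)/def2-SVP. Partner B brings the HOMO of partner B at -6.6 eV at B3LYP-D3(BJ)/def2-SVP and the LUMO of partner B at 1.3 eV at B3LYP-D3(BJ)/def2-SVP. Which pairing of filled and empty levels deserves attention? The gap from the HOMO of partner A to the LUMO of partner B at B3LYP-D3(BJ)/def2-SVP, 7.9 eV, is larger than the gap from the HOMO of partner B to the LUMO of partner A at B3LYP-D3(BJ)/def2-SVP, 5.1 eV.

What remains is the price of reaching the saddle point, and a convention for energies has to be fixed before that price can be named. The setting, unless another is named: electronic energy, ωB97M-V/def2-TZVP//B3LYP-D3(BJ)/def2-SVP, the gas phase, with a barrier measured from the complex of the two partners. Each partner must first be bent into shape, so the question is what that bending costs. The electronic distortion energy of partner A at B3LYP-D3(BJ)/def2-SVP in the gas phase, 16.0 kcal/mol, is larger than that of partner B, 5.6 kcal/mol. Against that cost stands an electronic interaction energy of -13.5 kcal/mol between the two distorted partners at the transition state at B3LYP-D3(BJ)/def2-SVP in the gas phase. And what lies at the far end of the path? For the whole step the calculation gives a reaction energy of -89.8 kcal/mol between the minima at the two ends of the path, in electronic energy at ωB97M-V/def2-TZVP//B3LYP-D3(BJ)/def2-SVP in the gas phase. That leaves the height of the barrier itself, and a sceptic will want it from more than one functional. Level after level on the same structures (the saddle point and the minima on both sides, from B3LYP-D3(BJ)/def2-SVP), the barrier in electronic energy above the complex of the two partners in the gas phase reads 15.2 kcal/mol at B3LYP-D3(BJ)/def2-SVP, 16.0 kcal/mol at B3LYP-D3(BJ)/def2-TZVP, 19.0 kcal/mol at ωB97X-D/6-311+G(d,p), 19.8 kcal/mol at ωB97X-D/def2-TZVP and 18.7 kcal/mol at ωB97M-V/def2-TZVP. The blind forecast of 13.0 kcal/mol for the barrier in electronic energy above the complex of the two partners at ωB97M-V/def2-TZVP//B3LYP-D3(BJ)/def2-SVP in the gas phase came out 5.7 kcal/mol too low.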